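Where along its path does the saddle point of this step lie, and how does that place stand among the steps of its class?

The ring of atoms in which the bonds change can be read from the reaction as drawn, `C1CC[CH:7]([CH2:6][O:8][CH:3]=[O:2])C1>>[OH:2][CH:3]=[O:8].C1CC[C:7](=[CH2:6])C1`: at the saddle point it holds six atoms, C7, C6, O8, C3, O2 and H7, and H7 closes it by bridging O2 and C7. On the left stands `O=COCC1CCCC1`, the formate ester of cyclopentylmethanol. On the right stand formic acid, `O=CO`, and methylenecyclopentane, `C=C1CCCC1`. All three molecules are neutral as drawn.

The step drawn here, read from left to right, is an ester pyrolysis (syn elimination of an acid from a carboxylic or carbonic ester).

The answer starts from what sits on each reacting atom. C7 is a member of a carbocycle of five carbons. It carries H7, the methylene carbon C6 and two ring carbons, and those two ring neighbours are both methylene groups. C6 carries two hydrogens and is joined to C7 and to the ester oxygen O8. O8 links C6 to C3. C3 is the formyl carbon: it bears one hydrogen, O8 and the carbonyl oxygen O2. The reacting atoms carry no further substituent, and the carbocycle is the one group that stands next to them.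

Now the bonds. Two bonds break: H7-C7, which joins the hydrogen to the ring carbon, and C6-O8, which joins the methylene carbon to the ester oxygen. One bond forms: H7-O2, which places the hydrogen on the former carbonyl oxygen. Three further bonds change their order. C7-C6 rises to a double bond, and this is the double bond of methylenecyclopentane, with C6 as its methylene end and C7 as a member of the carbocycle. O8-C3 rises to a double bond, and C3-O2 drops to a single bond, so the two oxygens exchange roles on C3. In formic acid, O8 is the carbonyl oxygen and O2 is the oxygen that bears the former H7. The formyl hydrogen on C3 and the ring bonds at C7 stay as drawn on both sides of the reaction.

How far a bond has come means the share that it has made of its change in Wiberg bond order between the path's two ends; energies are electronic, at B3LYP-D3(BJ)/def2-SVP, in the gas phase, counted from the minimum at the reactant end of the path. The barrier comes to 48.6 kcal/mol, the reaction energy to +9.1 kcal/mol. At the saddle point H7-O2 measures 1.35 Å (bond order 0.33), H7-C7 measures 1.28 Å (bond order 0.47) and C6-O8 measures 2.03 Å (bond order 0.36). On the mean the three forming and breaking bonds have come 51% of their way at the saddle point; the 54 steps of its class computed alike show a median of 53%, eight of ten between 50% and 55%: this step lies at the lower edge of that span, within a point of its end. Cut in two at their median reaction energy, +9.6 kcal/mol, these steps part so: the less uphill half has its saddle points at a median of 52%, the other half at 54%: 2 points apart, the less uphill half the less far along, but step by step the tie is weak (a correlation of +0.35 between reaction energy and progress; under +0.50): in this class the two halves do not part clearly; this step is of the less uphill half. Beside two other classes computed alike, from the most downhill on, each with its median reaction energy and the median of how far the bonds have come at its saddle points: 78 steps of the kind a Diels-Alder reaction with an alkyne as the dienophile: -54.9 kcal/mol, 29%; 66 steps of the kind a transfer of two hydrogens from formic acid to a carbonyl group, drawn as one step: -17.7 kcal/mol, 42%; this step's own class, 54 steps: +9.6 kcal/mol, 53%. A next step of this step's class has 3 points to allow for around the class's median: eight of ten or more of its steps keep within that.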